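Which bonds have to be made and broken in `C[N@@+:3](CC#N)([CH2:1][C:9]#[CH:5])[O-:4]>>C[N:3](CC#N)[O:4][CH:5]=[C:9]=[CH2:1]`?

The step drawn here, read from left to right, is a [2,3] shift of propargylamine N-oxides to O-allenyl hydroxylamines. C5-O4 forms and C1-N3 breaks.

What sits at the reacting atoms in the reactant? N3 carries a methyl group, a cyanomethyl group, O4 and the methylene carbon C1. N3 bears a positive formal charge and O4 a negative one. C1 is joined by a single bond to C9, and C9 by a triple bond to C5, the terminal carbon with its one hydrogen.

What is new in the product? O4 now links N3 to C5, and both formal charges are gone. C5-C9 drops to a double bond and C9-C1 rises to a double bond. C9 is the centre of an allene, with C5 bearing O4 at one end and a methylene end at C1.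

On geometries from B3LYP-D3(BJ)/def2-SVP throughout: electronic energies in the gas phase, with barriers from the reactant at its lowest located minimum. This step's barrier reads 24.9 kcal/mol at M06-2X/def2-TZVP and 22.5 kcal/mol at ωB97M-V/def2-TZVP, a move by -2.4 kcal/mol. In its class, 36 steps computed alike, the same change comes to -2.0 kcal/mol in the median and to between -2.7 kcal/mol and -1.0 kcal/mol in eight of ten: this step lies inside that span. The barrier at ωB97M-V/def2-TZVP of a next step computed alike is estimated by its barrier at M06-2X/def2-TZVP with the class's median added, give or take 1.0 kcal/mol: it held in eight of ten or more of these steps. Left as they are, this step's two barriers are 2.4 kcal/mol apart; counting the median in, the sum is 22.9 kcal/mol, the distance 0.4 kcal/mol: within the allowance. This step is itself among the 36 steps counted.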